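`CC1C[CH:7](C)[CH:3]1[OH:2].[NH:5]=[CH2:6]`

Two bonds have to be made here, C7-C6 and N5-H2, and two have to be broken, C7-C3 and O2-H2, in the reaction on the board: `CC1C[CH:7](C)[CH:3]1[OH:2].[NH:5]=[CH2:6]>>CC(C[CH:7](C)[CH2:6][NH2:5])[CH:3]=[O:2]`. Take the left side one molecule at a time. `CC1C[CH:7](C)[CH:3]1[OH:2]` is a ring of four carbon atoms. C3 carries the hydroxyl group, O2 with H2 on it, and C7, its neighbour in the ring, carries a methyl group. The remaining two ring atoms are a methylene carbon next to C7 and a methyl-bearing carbon next to C3. The partner `[CH2:6]=[NH:5]` holds one double bond, between C6 and N5.

What do you have on the right? `CC([CH:3]=[O:2])C[CH:7](C)[CH2:6][NH2:5]` is an open chain. C7-C3 breaks and the ring opens; C7-C6 forms and ties C6 to the chain; N5-H2 forms and O2-H2 breaks. C3-O2 rises to a double bond, and C6-N5 drops to a single bond. C3 now ends the chain as an aldehyde group, and N5 ends the other branch as an amino group. Walk round the reacting atoms, C7, C6, N5, H2, O2 and C3: at the transition state they form a ring of six atoms.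

What is open? Where on the path does the transition state lie? How high does it stand? And do the bonds change together or one after the other? Keep these three in your head as we walk from the reactant end.

Two conventions come next. Barriers are counted from the complex of the two partners; unless something else is named they are given in electronic energy, in the gas phase, at B3LYP-D3(BJ)/def2-SVP. Also, bond orders are Wiberg bond orders in the IAO basis.

Start with the position. The transition state comes at 31% of the stretch of the path in which the bonds change, and judged by how far the bond changes have come, the transition state is central.

Now the height. In the calculation the step has a barrier of 42.4 kcal/mol in electronic energy above the complex of the two partners at B3LYP-D3(BJ)/def2-SVP in the gas phase. Beside it stands a barrier of 50.2 kcal/mol in electronic energy above the complex of the two partners at ωB97M-V/def2-TZVP//B3LYP-D3(BJ)/def2-SVP in the gas phase.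

Next along the path, ask yourself which atom holds H2 and which holds C7. At 50% of the stretch of the path in which the bonds change the electronic energy at B3LYP-D3(BJ)/def2-SVP in the gas phase is 34.7 kcal/mol above the complex of the two partners, with C7-C6 at 2.39 Å (bond order 0.51), N5-H2 at 1.04 Å (0.78), C7-C3 at 2.32 Å (0.20), O2-H2 at 1.65 Å (0.11).

And the sequence of the bond changes? The path runs in one stage. Of the two new bonds, along the path C7-C6 lags behind N5-H2. For H2, along the path O2-H2 and N5-H2 change together. You can put marks on the path: for the bonds to H2, N5-H2 reaches half of its change at 28% of the stretch of the path in which the bonds change and O2-H2 reaches half of its change at 28% of that stretch. For the bonds at C7, C7-C3 reaches half of its change at 32% of that stretch and C7-C6 reaches half of its change at 48% of that stretch.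

Walk on to the last point we will look at, and read the same bonds again. At 99% of the stretch of the path in which the bonds change the electronic energy at B3LYP-D3(BJ)/def2-SVP in the gas phase is 0.8 kcal/mol above the complex of the two partners, with C7-C6 at 1.82 Å (bond order 0.87), N5-H2 at 1.02 Å (0.87), C7-C3 at 2.65 Å (0.02), O2-H2 at 1.87 Å (0.05). At 99% of that stretch the path is not yet at its end: the energy there lies 26.1 kcal/mol above the minimum at the product end of the path. The step has a reaction energy in electronic energy between the minima at the two ends of the path at B3LYP-D3(BJ)/def2-SVP in the gas phase that comes to -25.3 kcal/mol.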